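The ring of atoms in which the bonds change is assembled from two molecules in the reaction `CO[c:2]1[cH:6][cH:5]o[cH:7]1.c1csc([CH:9]=[O:4])c1>>CO[C:2]1=[CH:6][C@@H:5]2O[C@H:7]1[O:4][C@H:9]2c1cccs1`. The step drawn here, read from left to right, is a hetero-Diels-Alder reaction of a diene with a heterodienophile. The diene is `CO[c:2]1[cH:6][cH:5]o[cH:7]1`, a furan whose four ring carbons run C5, C6, C2, C7, with the ring oxygen linking C5 to C7. C2 bears a methoxy group, and C5, C6 and C7 each bear a hydrogen. The heterodienophile is `[O:4]=[CH:9]c1cccs1`, an aldehyde: C9 bears a hydrogen and a thiophene ring and is double-bonded to O4. At the saddle point the reacting atoms C5, C6, C2, C7, O4 and C9 form a ring of six atoms, and the transition state is exo. Two bonds form: C5-C9 joins one end of the diene to the aldehyde carbon, and C7-O4 joins the other end to the aldehyde oxygen. C9-O4, C5-C6 and C2-C7 each drop to a single bond, and C6-C2 rises to a double bond. The product `CO[C:2]1=[CH:6][C@@H:5]2O[C@H:7]1[O:4][C@H:9]2c1cccs1` is bicyclic, with the furan oxygen bridging C5 and C7, which now bear C9 and O4. In this class two molecules meet at the saddle point; its barriers here are measured from the separated molecules, at B3LYP-D3(BJ)/def2-SVP, gas phase, on that level's own geometries and harmonic frequencies. A barrier with zero-point energy is the electronic barrier plus the change in the energy that vibrations retain at absolute zero. A correction of +1.3 kcal/mol leads from this step's barrier of 26.5 kcal/mol in electronic energy to 27.8 kcal/mol with zero-point energy. +2.0 kcal/mol is the median correction over 630 of the class's steps, and +1.4 kcal/mol to +2.5 kcal/mol holds four in five of them; the step told here lies under that range. The rule to carry over: electronic barrier plus 2.0 kcal/mol gives the barrier with zero-point energy, within 0.6 kcal/mol for at least four in five counted steps. Tried on this step: 26.5 kcal/mol and 2.0 kcal/mol add up to 28.5 kcal/mol; the calculation gives 27.8 kcal/mol: 0.7 kcal/mol off, outside the margin.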